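On seeing the two structures, the forecaster thought of a cycloaddition of a four-carbon unit onto one double bond of a six-membered ring dione. The drawn structures settle the bookkeeping. In `C[C:2]([CH:5]=[CH2:7])=[CH2:3].O=C1C=CC(=O)[CH:6]=[C:9]1Cl>>C[C:2]1=[CH:5][CH2:7][C@:9]2(Cl)C(=O)C=CC(=O)[C@@H:6]2[CH2:3]1` the new bonds are C7-C9 and C3-C6. The methyl group stands on C2, next to C3, and the chlorine stands on C9, which ends up bearing four non-hydrogen neighbours in the product. Partner A is `[CH2:7]=[CH:5][C:2](=[CH2:3])C`, which bears C2, C3, C5 and C7, and partner B is `O=C1C=CC(=O)[C:9](Cl)=[CH:6]1`, which bears C6 and C9.

The forecaster reasoned that the reacting double bond of the dione should be strongly electron-poor, because both of its carbons are conjugated to a carbonyl group. It reasoned that the chlorine should pull further electron density away by induction. The methyl-bearing molecule was thought to be mildly electron-rich. From this pairing the forecaster expected a single transition state with two unequal forming bonds. The forecaster argued that the unsubstituted carbon C6 should be the more electrophilic end of the double bond. It thought that the chlorine would stabilise positive charge at C9 and would make approach to that carbon harder. The contact to C6 was therefore expected to be the tighter one, and the contact to the chlorinated carbon was expected to stay the longer one. For the barrier, the forecaster reasoned that the polarised pairing should keep the electronic cost down, while the loss of translational and rotational freedom in a bimolecular step would add an entropic penalty to the free energy. The forecaster judged that the saddle point should come early on the way to product, given the unequal bonds and the expected release of energy.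

The geometry comes next. The reacting atoms form a ring of six atoms at the saddle point, in the endo arrangement, and the vibrational analysis shows a single imaginary frequency of 444i cm-1. At the chlorinated carbon, the optimised structure has C7-C9 at 2.42 Å at the transition state. The forecast of 2.55 Å for C7-C9 came out 0.13 Å too long, which counts as a hit. The other contact, to the carbon that keeps its hydrogen, appears as C3-C6 at 2.08 Å. On this second distance, the forecast of 2.12 Å for C3-C6 came out 0.04 Å too long, which counts as a hit. For reference, the finished ring shows C7-C9 at 1.54 Å at the product end of the path and C3-C6 at 1.53 Å.

Distances alone leave open how far the electrons have reorganised, and for that question a convention is needed: the charges are IAO charges and the bond orders are of Wiberg's kind, in the IAO basis, at B3LYP-D3(BJ)/def2-SVP. Within the four-carbon unit the analysis finds C7-C5 with a bond order of 1.55 at the transition state, C5-C2 with a bond order of 1.35 and C2-C3 with a bond order of 1.38. The double bond of the dione appears as C9-C6 with a bond order of 1.36. For the two new bonds, C7-C9 stands at 26% of its change in bond order, and C3-C6 stands at 44% of its change in bond order. The overall figure is that on average the two forming bonds stand at 35% of their change in bond order. As to where the saddle point lies along the reaction, the blind forecast that the transition state would be early holds: this is an early transition state.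

Charge flow between the two molecules can be stated in the same scheme: partner A has given up 0.22 e of charge at the transition state. The frontier orbitals give the matching comparison, since the gap from the HOMO of partner A to the LUMO of partner B at B3LYP-D3(BJ)/def2-SVP, 2.5 eV, is smaller than the gap from the HOMO of partner B to the LUMO of partner A at B3LYP-D3(BJ)/def2-SVP, 7.0 eV.

Energies remain, and their convention is stated once: energies are given in free energy (low modes after Grimme, 1 atm) at ωB97M-V/def2-TZVP//B3LYP-D3(BJ)/def2-SVP in the gas phase, unless something else is named, and a barrier is counted from the separated molecules. The overall transformation has a reaction energy in free energy (low modes after Grimme, 1 atm) between the separate, relaxed molecules of the two sides at ωB97M-V/def2-TZVP//B3LYP-D3(BJ)/def2-SVP in the gas phase that comes to -27.6 kcal/mol. A decomposition of the electronic climb is available at the level of the geometry: the 22.3 kcal/mol of electronic energy to distort partner A, the 11.2 kcal/mol of electronic energy to distort partner B and the electronic interaction energy of -27.3 kcal/mol between them add up to the barrier of 6.2 kcal/mol in electronic energy above the separated molecules at B3LYP-D3(BJ)/def2-SVP in the gas phase. What this case shows about the choice of functional is limited to a set of single points on fixed structures, with a 21.6 kcal/mol barrier in free energy (low modes after Grimme, 1 atm) above the separated molecules at B3LYP-D3(BJ)/def2-SVP in the gas phase, then a 23.0 kcal/mol barrier in free energy (low modes after Grimme, 1 atm) above the separated molecules at PBE0-D3(BJ)/def2-TZVP//B3LYP-D3(BJ)/def2-SVP in the gas phase. The remaining functional was applied with two basis sets, which yield a 24.6 kcal/mol barrier in free energy (low modes after Grimme, 1 atm) above the separated molecules at M06-2X/6-31G(d)//B3LYP-D3(BJ)/def2-SVP in the gas phase and a 25.4 kcal/mol barrier in free energy (low modes after Grimme, 1 atm) above the separated molecules at M06-2X/6-311+G(d,p)//B3LYP-D3(BJ)/def2-SVP in the gas phase. The reference treatment of this discussion arrives at a 28.9 kcal/mol barrier in free energy (low modes after Grimme, 1 atm) above the separated molecules at ωB97M-V/def2-TZVP//B3LYP-D3(BJ)/def2-SVP in the gas phase. Against that value, the blind forecast of 22.0 kcal/mol for the barrier in free energy (low modes after Grimme, 1 atm) above the separated molecules at ωB97M-V/def2-TZVP//B3LYP-D3(BJ)/def2-SVP in the gas phase came out 6.9 kcal/mol too low.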